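In the alkenes `C[C:3](C)=[CH:9]CC#N` and `CN(C)C(=O)[CH:9]=[C:3](C)C`, C3 bears two methyl groups and C9 bears one hydrogen and the group that varies: a cyanomethyl group in the first, a dimethylcarbamoyl group in the second. The varied group stands directly on an atom of the double bond, and that atom takes up a new bond. With `[CH:5]#[N+:7][NH-:8]` as partner, the reaction `[CH:5]#[N+:7][NH-:8].C[C:3](C)=[CH:9]CC#N>>C[C:3]1(C)[CH:5]=[N:7][NH:8][C@H:9]1CC#N` forms C5-C3 and N8-C9 and closes a ring of five atoms. The reaction of the dimethylcarbamoyl member is `[CH:5]#[N+:7][NH-:8].CN(C)C(=O)[CH:9]=[C:3](C)C>>CN(C)C(=O)[C@H:9]1[NH:8][N:7]=[CH:5][C:3]1(C)C`.

The forecaster reasoned that the partner would act mainly as a nucleophile toward the alkene. The forecaster reasoned that the barrier would depend chiefly on how electron-poor and how well conjugated the alkene was. It thought the methylene of the cyanomethyl group would insulate the cyano group from the double bond. The forecaster expected the cyanomethyl member to have the higher barrier of the two. The forecaster argued that the amide carbonyl on C9 would stay conjugated with the double bond. It thought this conjugation would polarise the double bond toward C3, where the carbon end of the dipole should attack. Some of that conjugation should be lost as C9 pyramidalised, and the forecaster thought this would trim the advantage of the dimethylcarbamoyl member.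

Energies are given in electronic energy at ωB97M-V/def2-TZVP//B3LYP-D3(BJ)/def2-SVP in the gas phase and a barrier is counted from the separated molecules, unless something else is named. The blind forecast that the dimethylcarbamoyl member would have the lower barrier holds: the barrier in electronic energy above the separated molecules at ωB97M-V/def2-TZVP//B3LYP-D3(BJ)/def2-SVP in the gas phase for the cyanomethyl member, 9.4 kcal/mol, is higher than that for the dimethylcarbamoyl member, 7.5 kcal/mol. As for the size of the difference, the blind forecast of 2.5 kcal/mol for the gap by which the dimethylcarbamoyl member would lie below the other, both barriers taken in electronic energy above the separated molecules at ωB97M-V/def2-TZVP//B3LYP-D3(BJ)/def2-SVP in the gas phase, came out 0.6 kcal/mol too large, which counts as a hit. In the calculation, the barrier in electronic energy above the separated molecules at ωB97M-V/def2-TZVP//B3LYP-D3(BJ)/def2-SVP in the gas phase of the dimethylcarbamoyl member lies 1.9 kcal/mol below that of the cyanomethyl member.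

At the transition state the reacting atoms form a ring of five atoms in both members, and the dimethylcarbamoyl member is s-cis, its carbonyl oxygen on the same side of its bond to C9 as the double bond C3-C9. By bond order is meant the Wiberg bond order in the IAO basis, by charge the IAO charge, at B3LYP-D3(BJ)/def2-SVP. The transition state is early in both members, and the two members are about the same in the share of its change in bond order that C5-C3 has made, the share of its change in bond order that N8-C9 has made and the charge on C5, all at the transition state. The atom to look at now is C9, which bears the varied group. The charge on C9 at the transition state of the cyanomethyl member, -0.16 e, is more positive than that at the transition state of the dimethylcarbamoyl member, -0.24 e. At the other end of N8-C9, the cyanomethyl member has a charge of -0.36 e on N8 at the transition state of the cyanomethyl member, and the dimethylcarbamoyl member has a charge of -0.34 e on N8 at the transition state of the dimethylcarbamoyl member. The bond C5-C3 ends at C3, and there the charge on C3 at the transition state of the dimethylcarbamoyl member, 0.06 e, is more positive than that at the transition state of the cyanomethyl member, 0.02 e. At the product end of the step, the reaction energy in electronic energy between the separate, relaxed molecules of the two sides at ωB97M-V/def2-TZVP//B3LYP-D3(BJ)/def2-SVP in the gas phase for the cyanomethyl member, -68.4 kcal/mol, is lower than that for the dimethylcarbamoyl member, -65.7 kcal/mol. The barriers appear once more in a final comparison: the barrier in electronic energy above the separated molecules at B3LYP-D3(BJ)/def2-SVP in the gas phase for the dimethylcarbamoyl member, 3.7 kcal/mol, is lower than that for the cyanomethyl member, 5.4 kcal/mol.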